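Someone shown only the drawn structures, the bonds that change, the level and the medium can reason about this step, while the energies, distances and bond orders of the calculation stay hidden. The step as drawn is `FC(F)(F)[C:7]([O:1][C@@H:8](C1CC1)[CH:4]=[CH2:6])=[NH:3]>>FC(F)(F)[C:7](=[O:1])[NH:3][CH2:6]/[CH:4]=[CH:8]\C1CC1`.

As drawn, from left to right, this step is a [3,3]-sigmatropic rearrangement of an allylic imidate to an amide (the Overman type).

In the reactant, O1 links C7 to C8. C7 carries the trifluoromethyl group and a double bond to N3, which bears one hydrogen. C8 is a stereocentre that bears the cyclopropyl ring and the alkene carbons C4 and C6. In the product, N3 is bonded to both C7 and C6, and the alkene lies between C4 and C8, with C6 and the cyclopropyl ring cis across it. The new bond N3-C6 forms and O1-C8 breaks. C7-O1 rises to a double bond and N3-C7 drops to a single bond, while C8-C4 rises to a double bond and C4-C6 drops to a single bond. At the transition state the reacting atoms O1, C7, N3, C6, C4 and C8 form a ring of six atoms in a chair.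

The forecaster reasoned that the step would be concerted and would pass through that ring. The trifluoromethyl group should draw electron density from C7 and should stabilise negative character developing on oxygen and nitrogen, which would lower the barrier. The cyclopropyl group was expected to act as a weak donor through its bent bonds and to stabilise partial positive charge at C8 as the carbon-oxygen bond stretched. The forecaster judged the barrier from these effects and named one figure. The forecaster expected a long distance for the forming nitrogen-carbon bond and a stretched breaking carbon-oxygen bond, with the forming bond expected to be the longer. It reasoned that both bonds would be well stretched at the transition state and that carbon-oxygen cleavage would lead. It concluded that the transition state would be central.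

The calculated path begins with an O1-C8 distance of 1.46 Å at the reactant end of the path. The saddle point then has an O1-C8 distance of 2.07 Å at the transition state. The forecast of 2.02 Å for O1-C8 was 0.05 Å too short, which counts as a hit. On the forming side, the optimised structure carries an N3-C6 distance of 2.32 Å. The forecast of 2.20 Å for N3-C6 was 0.12 Å too short, which counts as a hit. The product side of the path closes this bond, with an N3-C6 distance of 1.45 Å at the product end of the path.

Energies come next. For the height of the step, unless something else is named, an energy here is an electronic energy at ωB97M-V/def2-TZVP on geometries from B3LYP-D3(BJ)/def2-SVP in the gas phase, and a barrier is counted from the reactant at its lowest located minimum. The calculation gives a 35.8 kcal/mol barrier in electronic energy above the reactant at its lowest located minimum at ωB97M-V/def2-TZVP//B3LYP-D3(BJ)/def2-SVP in the gas phase. The blind forecast of 27.0 kcal/mol for the barrier in electronic energy above the reactant at its lowest located minimum at ωB97M-V/def2-TZVP//B3LYP-D3(BJ)/def2-SVP in the gas phase was 8.8 kcal/mol too low. Across the whole step the computed balance is a -15.5 kcal/mol reaction energy in electronic energy between the separate, relaxed molecules of the two sides at ωB97M-V/def2-TZVP//B3LYP-D3(BJ)/def2-SVP in the gas phase.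

The electronic reorganisation at the saddle point is the remaining question. By bond order is meant the Wiberg bond order in the IAO basis, by charge the IAO charge, at B3LYP-D3(BJ)/def2-SVP. The two bonds that form and break show an N3-C6 bond order of 0.24 at the transition state and an O1-C8 bond order of 0.30. On the imidate side of the ring the pair shows a C7-O1 bond order of 1.40 and an N3-C7 bond order of 1.56. On the allyl side the pair shows a C8-C4 bond order of 1.34 and a C4-C6 bond order of 1.59. The terminal carbon C6 carries -0.28 e on C6 at the reactant end of the path and then -0.16 e on C6 at the transition state. Along the path N3-C6 lags behind O1-C8, and the path has a single stage. In terms of progress, N3-C6 stands at 24% of its change in bond order at the transition state, and O1-C8 stands at 65% of its change in bond order. The balance between these two bonds comes out as a synchronicity of 0.54 at the transition state. The two forming and breaking bonds have made 45% of their change in bond order on average at the transition state. The blind forecast that the transition state would be central holds: the saddle point is central.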